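How much does the computed barrier of this step depend on the kind of calculation, and what do I allow for on a next step of the same class?

Begin with what sits on the reacting atoms in the step as drawn: `C=[C:5]1[O:8][C:9](=O)[C@:1]1(C)c1ccoc1>>C=[C:5]=[O:8].C[C:1](c1ccoc1)=[C:9]=O`. The step drawn here, read from left to right, is a [2+2] cycloreversion of a 4-alkylidene beta-lactone to two ketenes.

Take the reactant atom by atom. C1 is a quaternary carbon and a stereocentre. It bears a methyl group and a furan ring, attached through a furan carbon one atom removed from the furan oxygen, and its other two bonds run to C5 and C9. C5 carries a methylene end through an exocyclic double bond. C9 carries a carbonyl oxygen outside the ring, which makes it the carbonyl carbon of a cyclic ester group. O8 is the ring oxygen, singly bonded to C5 and to C9, and it bears nothing else.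

Besides the furan, the reactant holds a four-membered ring, running from C1 through C5, O8 and C9 back to C1. Two of its bonds break, C1-C5 and C9-O8, and these two lie opposite each other across the ring. That leaves two pairs of ring atoms, C5 with O8 and C1 with C9. O8-C5 rises to a double bond, and so does C1-C9.

The new molecules are `C=[C:5]=[O:8]` and `C[C:1](=[C:9]=O)c1ccoc1`, each with a pair of adjacent double bonds. In the first, C5 bears the methylene end and a double bond to O8. In the second, C1 has a double bond to C9 and retains the methyl group and the furan ring, while C9 bears that double bond and its carbonyl oxygen.

Geometries from B3LYP-D3(BJ)/def2-SVP; on them electronic energies in the gas phase, barriers from the reactant at its lowest located minimum. -1.6 kcal/mol: by so much this step's barrier moves from B3LYP/def2-SVP, 48.5 kcal/mol, to B3LYP-D3(BJ)/def2-SVP, 46.9 kcal/mol. In its class, 54 steps computed alike, the same change comes to -1.3 kcal/mol in the median and to between -1.8 kcal/mol and -0.9 kcal/mol in eight of ten: this step lies inside that span. Add the class's median to a barrier at B3LYP/def2-SVP: in eight of ten or more of these steps the sum lay within 0.5 kcal/mol of the barrier at B3LYP-D3(BJ)/def2-SVP; on a next step of the class allow for as much. For this step the sum is 47.2 kcal/mol and the barrier at B3LYP-D3(BJ)/def2-SVP 46.9 kcal/mol: 0.3 kcal/mol apart, within the allowance; taken as it is, the barrier at B3LYP/def2-SVP misses that at B3LYP-D3(BJ)/def2-SVP by 1.6 kcal/mol; this step is one of the 54 steps counted.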